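Where, on the way from two separate molecules to one ring, does the saddle point of this step lie? We put the reaction on the board: `Fc1cccc([C:8]#[N+:4][O-:9])c1.CCO[C:5]#[CH:7]>>CCO[c:5]1[c:8](-c2cccc(F)c2)[n:4][o:9][cH:7]1`. The step drawn here, read from left to right, is a 1,3-dipolar cycloaddition of a nitrile oxide to an alkyne. Partner A is `[O-:9][N+:4]#[C:8]c1cccc(F)c1`, which bears N4, C8 and O9, and partner B is `[CH:7]#[C:5]OCC`, which bears C5 and C7.

We read the drawing atom by atom. In partner A, C8 carries the fluorophenyl ring and is bonded to N4, which is bonded to O9. In partner B, C5 carries the ethoxy group and C7 carries a hydrogen. Two bonds have to form, C8-C5 and O9-C7, and in the product we see C8, N4, O9, C7 and C5 joined in a ring of five atoms.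

So we ask what the two new contacts look like at the saddle point, with the ethoxy group right beside one of them. The optimised structure has 2.24 Å for C8-C5 and 2.32 Å for O9-C7 at the transition state. How far have they come in bond order? The bond orders are of Wiberg's kind, in the IAO basis and the charges are IAO charges. The bond order of C8-C5 at the transition state, 0.26, and that of O9-C7, 0.21, are about the same. The links that stay in the ring show N4-O9 with a bond order of 1.44 at the transition state, C8-N4 with a bond order of 2.07 and C5-C7 with a bond order of 2.48. Now we can place the saddle point: on average the two forming bonds stand at 20% of their change in bond order, and the saddle point is early. We also note that the path has a single stage.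

From here on we need energies. Energies are given in electronic energy at B3LYP-D3(BJ)/def2-SVP in the gas phase and a barrier is counted from the separated molecules, unless something else is named. Which partner gives electrons here? Looking at the frontier orbitals, we find that the gap from the HOMO of partner A to the LUMO of partner B, 8.0 eV, is larger than the gap from the HOMO of partner B to the LUMO of partner A, 4.8 eV. The calculation assigns a net charge of 0.01 e on partner A at the transition state and a net charge of -0.01 e on partner B at the transition state.

What, then, does the climb cost, and what do the partners get back from their contact? For this step, the 17.2 kcal/mol of electronic energy to distort partner A, the 8.1 kcal/mol of electronic energy to distort partner B and the electronic interaction energy of -14.1 kcal/mol between them add up to the barrier of 11.2 kcal/mol in electronic energy above the separated molecules at B3LYP-D3(BJ)/def2-SVP in the gas phase. And where does the step end? We arrive at a -85.0 kcal/mol reaction energy between the separate, relaxed molecules of the two sides, in electronic energy at B3LYP-D3(BJ)/def2-SVP in the gas phase.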